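Two bonds have to be made in `CC[N+:2](=[CH2:7])[O-:4].CCC[C:6](C)=[CH2:5]>>CCC[C@@:6]1(C)[O:4][N:2](CC)[CH2:7][CH2:5]1`: C7-C5 and O4-C6. C7-N2 drops to a single bond, and C5-C6 drops to a single bond. The drawing shows no bond that breaks outright, and O4, N2, C7, C5 and C6 end up in a ring of five atoms. As drawn, from left to right, this step is a 1,3-dipolar cycloaddition of a nitrone to an alkene. The methyl group on C6 is the reference group for the shape of the saddle point, and that shape is endo.

This case involves one saddle point and one path through it. How high is the barrier? In which kind of energy is it quoted, and from which starting point is it counted? How far apart do the possible numbers lie?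

The level is ωB97M-V/def2-TZVP//B3LYP-D3(BJ)/def2-SVP in the gas phase, the energies are given in electronic energy and a barrier is counted from the separated molecules, unless something else is named. On this convention, the step has a 13.5 kcal/mol barrier in electronic energy above the separated molecules at ωB97M-V/def2-TZVP//B3LYP-D3(BJ)/def2-SVP in the gas phase. That bare figure is the place to start a walk through the kinds of energy.

Zero-point energy is the vibrational energy that a molecule keeps even in its lowest vibrational state. With that term in place, the calculation reports a 14.7 kcal/mol barrier in electronic energy with zero-point energy above the separated molecules at ωB97M-V/def2-TZVP//B3LYP-D3(BJ)/def2-SVP in the gas phase. Enthalpy is the next kind, and for it the step has a 14.2 kcal/mol barrier in enthalpy above the separated molecules at ωB97M-V/def2-TZVP//B3LYP-D3(BJ)/def2-SVP in the gas phase. Free energy comes next, and its harmonic form gives a 27.3 kcal/mol barrier in free energy (harmonic, 1 atm) above the separated molecules at ωB97M-V/def2-TZVP//B3LYP-D3(BJ)/def2-SVP in the gas phase. With the low modes treated after Grimme, the figure is a 28.0 kcal/mol barrier in free energy (low modes after Grimme, 1 atm) above the separated molecules at ωB97M-V/def2-TZVP//B3LYP-D3(BJ)/def2-SVP in the gas phase. The standard state remains to be changed. For the molar standard state, the harmonic treatment gives a 25.4 kcal/mol barrier in free energy (harmonic, 1 M) above the separated molecules at ωB97M-V/def2-TZVP//B3LYP-D3(BJ)/def2-SVP in the gas phase. The low-mode treatment at that same standard state gives a 26.1 kcal/mol barrier in free energy (low modes after Grimme, 1 M) above the separated molecules at ωB97M-V/def2-TZVP//B3LYP-D3(BJ)/def2-SVP in the gas phase.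

All of these barriers start from the separated molecules. The two partners also form a complex, and that minimum is a starting point of its own. Counted from the complex, the saddle point stands at an 18.3 kcal/mol barrier in electronic energy above the complex of the two partners at ωB97M-V/def2-TZVP//B3LYP-D3(BJ)/def2-SVP in the gas phase. For free energy with the low modes after Grimme at the molar standard state, the computed figure is a 19.8 kcal/mol barrier in free energy (low modes after Grimme, 1 M) above the complex of the two partners at ωB97M-V/def2-TZVP//B3LYP-D3(BJ)/def2-SVP in the gas phase.

How far apart do the two zeros lie? Counted from the complex of the two partners the barrier in electronic energy at B3LYP-D3(BJ)/def2-SVP in the gas phase is 6.3 kcal/mol higher than counted from the separated molecules. The depth of the complex is no sharp number here: in a double-zeta basis close partners borrow each other's basis functions, and that lowers both the complex and the transition state by a few kcal/mol against the separated molecules.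

The path ends at the product `CCC[C@]1(C)CCN(CC)O1`. The step has a -24.4 kcal/mol reaction energy in electronic energy between the minima at the two ends of the path at B3LYP-D3(BJ)/def2-SVP in the gas phase. The same step has a -29.9 kcal/mol reaction energy in electronic energy between the minima at the two ends of the path at ωB97M-V/def2-TZVP//B3LYP-D3(BJ)/def2-SVP in the gas phase.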